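How high are the barriers when this diene, with its methoxy group and its fluorine, rearranges, and what do its possible transition states look like?

Let us begin with the molecule as drawn: `CO[C@@H:6]([CH:9]=[CH2:3])[CH2:5][C:4](F)=[CH2:7]`. C6 carries the methoxy group and is bonded to C9 and C5. C9 is double-bonded to the methylene end C3. C5 is a methylene group joined to C4, and C4 carries the fluorine and is double-bonded to the methylene end C7. The atoms C3, C9, C6, C5, C4 and C7 make a chain, and its two ends can meet.

The change is written `CO[C@@H:6]([CH:9]=[CH2:3])[CH2:5][C:4](F)=[CH2:7]>>CO/[CH:6]=[CH:9]\[CH2:3][CH2:7][C:4](F)=[CH2:5]`. C3-C7 forms and C6-C5 breaks. C3-C9 drops to a single bond and C4-C7 drops to a single bond, while C9-C6 rises to a double bond and C5-C4 rises to a double bond. The methoxy group now stands on a double bond, and C4 keeps its fluorine. That new double bond can be drawn in two ways, Z in `C=C(F)CC/C=C\OC` and E in `C=C(F)CC/C=C/OC`.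

Every path makes and breaks the same bonds, through a ring of six atoms at the transition state. The four paths therefore go by name: the boat Z-alkene path, the boat E-alkene path, the chair Z-alkene path and the chair E-alkene path.

What should one expect from the structures? The forecaster reasoned that the chair would keep the two allyl halves staggered and would avoid the eclipsing and the repulsion between C9 and C4 that the boat should force. The forecaster expected that the boat would lie above the chair for the same alkene geometry. Within each shape, the methoxy group on C6 should sit pseudo-equatorial on the way to the E-alkene and pseudo-axial on the way to the Z-alkene. The forecaster judged that the equatorial-like placement would be preferred in both shapes. The forecaster expected that the penalty for the axial-like group would be smaller than the chair-to-boat penalty. The forecaster expected that the barriers would rise from the chair E-alkene path through the chair Z-alkene path and the boat E-alkene path to the boat Z-alkene path.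

Unless something else is named, an energy here is an electronic energy at ωB97M-V/def2-TZVP on geometries from B3LYP-D3(BJ)/def2-SVP in the gas phase and a barrier is counted from the reactant at its lowest located minimum. On the sequence of the four, the blind forecast that the barriers would rise in the order the chair E-alkene path, the chair Z-alkene path, the boat E-alkene path and the boat Z-alkene path holds as far as the calculation tells them apart: in rising order of the barrier in electronic energy above the reactant at its lowest located minimum at ωB97M-V/def2-TZVP//B3LYP-D3(BJ)/def2-SVP in the gas phase: the chair E-alkene path, 38.9 kcal/mol, and the chair Z-alkene path, 39.4 kcal/mol, about the same; the boat E-alkene path, 43.6 kcal/mol; the boat Z-alkene path, 44.8 kcal/mol.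

Beside the chair E-alkene path, the barrier in electronic energy above the reactant at its lowest located minimum at ωB97M-V/def2-TZVP//B3LYP-D3(BJ)/def2-SVP in the gas phase of the boat Z-alkene path lies 5.9 kcal/mol above that of the chair E-alkene path. Likewise, the barrier in electronic energy above the reactant at its lowest located minimum at ωB97M-V/def2-TZVP//B3LYP-D3(BJ)/def2-SVP in the gas phase of the boat E-alkene path lies 4.7 kcal/mol above that of the chair E-alkene path. For the two chair paths, the barrier in electronic energy above the reactant at its lowest located minimum at ωB97M-V/def2-TZVP//B3LYP-D3(BJ)/def2-SVP in the gas phase of the chair Z-alkene path and that of the chair E-alkene path lie 0.5 kcal/mol apart, which counts as about the same. The chair E-alkene path and the chair Z-alkene path lie too close to name a winner.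

Now look inside the transition states, taking the paths in the order they were named. For how far each bond has come, the bond orders are of Wiberg's kind, in the IAO basis, at B3LYP-D3(BJ)/def2-SVP. The transition state is central in all four paths.

Start with the boat Z-alkene path. C3-C7 at the transition state of the boat Z-alkene path, 2.29 Å, is longer than C6-C5, 2.24 Å. There C3-C7 has made 35% of its change in bond order at the transition state of the boat Z-alkene path, and C6-C5 has made 61% of its change in bond order. C6-C5 is further along than C3-C7 at the transition state of the boat Z-alkene path.

On to the boat E-alkene path. C3-C7 at the transition state of the boat E-alkene path, 2.29 Å, is longer than C6-C5, 2.20 Å. In bond order, C3-C7 has made 35% of its change in bond order at the transition state of the boat E-alkene path, and C6-C5 has made 59% of its change in bond order.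

The chair Z-alkene path comes next. C6-C5 at the transition state of the chair Z-alkene path, 2.14 Å, is shorter than C3-C7, 2.18 Å. In bond order, C3-C7 has made 42% of its change in bond order at the transition state of the chair Z-alkene path, and C6-C5 has made 55% of its change in bond order.

The chair E-alkene path then remains. C3-C7 at the transition state of the chair E-alkene path, 2.19 Å, is longer than C6-C5, 2.08 Å. In bond order, C3-C7 has made 40% of its change in bond order at the transition state of the chair E-alkene path, and C6-C5 has made 52% of its change in bond order.

What does each path come to overall, from reactant to product? In rising order of the reaction energy in electronic energy between the reactant and the product, each at its lowest located minimum at ωB97M-V/def2-TZVP//B3LYP-D3(BJ)/def2-SVP in the gas phase: the boat E-alkene path, -3.5 kcal/mol, and the chair E-alkene path, -3.4 kcal/mol, about the same; the chair Z-alkene path, -2.1 kcal/mol, and the boat Z-alkene path, -1.8 kcal/mol, about the same.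

Does the reaction energy go along with the barrier here?

Among the four paths, in two of the three pairs that differ in both, the lower barrier in electronic energy above the reactant at its lowest located minimum at ωB97M-V/def2-TZVP//B3LYP-D3(BJ)/def2-SVP in the gas phase goes with the lower reaction energy between the reactant and the product, each at its lowest located minimum, in the other one with the higher: the two do not go one way together; in two further pairs the barrier differs though the reaction energy does not.

Now line up C3-C7 across the four paths. In rising order of the length of C3-C7 at the transition state: the chair Z-alkene path, 2.18 Å, and the chair E-alkene path, 2.19 Å, about the same; the boat E-alkene path, 2.29 Å, and the boat Z-alkene path, 2.29 Å, about the same.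

Does the C3-C7 distance at the transition state go along with the barrier?

Among the four paths, in every pair that differs in both, the lower barrier in electronic energy above the reactant at its lowest located minimum at ωB97M-V/def2-TZVP//B3LYP-D3(BJ)/def2-SVP in the gas phase goes with the shorter C3-C7 distance at the transition state; in one further pair the barrier differs though that distance does not.

Then to C6-C5, the bond that breaks. In rising order of the length of C6-C5 at the transition state: the chair E-alkene path, 2.08 Å; the chair Z-alkene path, 2.14 Å; the boat E-alkene path, 2.20 Å; the boat Z-alkene path, 2.24 Å.

And does the C6-C5 distance go along with the barrier?

Among the four paths, in every pair that differs in both, the lower barrier in electronic energy above the reactant at its lowest located minimum at ωB97M-V/def2-TZVP//B3LYP-D3(BJ)/def2-SVP in the gas phase goes with the shorter C6-C5 distance at the transition state.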